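`C[S@:6](=[O:7])[C@@H:9]1C(=O)CCC[CH2:5]1`

H5-O7 has to form, H5-C5 has to break and C9-S6 has to break, in this reaction: `C[S@:6](=[O:7])[C@@H:9]1C(=O)CCC[CH2:5]1>>C[S:6][OH:7].O=C1CCC[CH:5]=[CH:9]1`. The step drawn here, read from left to right, is a sulfoxide syn elimination. The reactant is a cyclohexanone, a six-membered carbon ring with a ketone, and it carries a methylsulfinyl group on the ring carbon C9. C9 is bonded to the carbonyl carbon on one side and to C5 on the other, and it bears one hydrogen as well as S6. S6 bears a methyl group and O7, drawn with a double bond to sulfur. Both S6 and C9 are drawn as stereocentres. C5 is a ring methylene carbon, and H5 is one of its two hydrogens. Reading along the chain of reacting atoms, H5 is bonded to C5, C5 to C9, C9 to S6, and S6 to O7. H5 passes from carbon to oxygen: H5-C5 breaks and H5-O7 forms. C9-S6 breaks in the same step, C5-C9 rises to a double bond, and S6-O7 drops to a single bond. The carbonyl group and the other three methylene carbons of the ring are untouched as drawn. One molecule becomes two. The ring product is a cyclohexenone, with C5 and C9 each bearing one hydrogen. The other product is methanesulfenic acid, with S6 bearing the methyl group and O7, and O7 bearing the former H5. Electronic energies in the gas phase, barriers from the reactant at its lowest located minimum; both levels on geometries from B3LYP-D3(BJ)/def2-SVP. The barrier of this step: 31.7 kcal/mol at M06-2X/def2-TZVP; 33.3 kcal/mol at ωB97M-V/def2-TZVP; the move, +1.6 kcal/mol. Its class, 35 steps computed alike, has a median of +1.6 kcal/mol for that change, with eight of ten from +1.1 kcal/mol to +1.9 kcal/mol: this step lies inside that span. For a next step of this class computed alike: add the class's median to the barrier at M06-2X/def2-TZVP and allow for 0.5 kcal/mol: in eight of ten or more of these steps the sum lay that near the barrier at ωB97M-V/def2-TZVP. On this step itself 31.7 kcal/mol with the median added gives 33.3 kcal/mol, 0.0 kcal/mol from the 33.3 kcal/mol at ωB97M-V/def2-TZVP: within that allowance; without the median added the miss is 1.6 kcal/mol; this step is itself among the 35 steps counted.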